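`[cH:5]1[cH:2][n:8][n:9][cH:6][n:3]1.[CH2:4]=[CH2:7]>>[CH:5]1=[N:3][C@@H:6]2[N:9]=[N:8][C@H:2]1[CH2:4][CH2:7]2`

`[cH:5]1[cH:2][n:8][n:9][cH:6][n:3]1.CC(=O)N[CH:7]=[CH2:4]>>CC(=O)N[C@H:7]1[C@@H:6]2[N:9]=[N:8][C@@H:2]([CH:5]=[N:3]2)[CH2:4]1`

The pair shown is made of two reactions of a single class: each time, from left to right as drawn, a Diels-Alder reaction of an azine with an alkene or allene.

The hydrogen member and the acetamido member begin from the same azine, a ring of six atoms. On the left-hand side of each, this ring stands beside an alkene whose double bond joins C4 and C7. On the right-hand side of each stands one bicyclic molecule, in which three bridges join C2 and C6: one through C4 and C7, one through N8 and N9, and one through C5 and N3. In both members, the right-hand side has two bonds that the left-hand side has not: C2-C4 and C6-C7. No bond breaks as drawn. C4-C7 drops to a single bond. C2-N8, N9-C6, C5-C2 and C6-N3 each drop to a single bond as well. N8-N9 rises to a double bond, and C5-N3 rises to a double bond. The one group that is changed stands on C7: a hydrogen in the hydrogen member, and the acetamido group, bonded through its nitrogen, in the acetamido member. On the left-hand side, that group sits on an alkene carbon. On the right-hand side, it sits on the same atom, now a ring carbon bonded to C4 and C6. On both sides it stands directly on an atom whose bonds change.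

Which member has the lower, that is the more negative, reaction energy is said only for differences above 1.0 kcal/mol; either member's reaction energy is a difference between the separate, relaxed molecules of the two sides: right-hand side less left-hand side; neither the level nor the medium changes: each number is a reaction energy at B3LYP-D3(BJ)/def2-SVP in the gas phase; the four numbers rest on the structures optimised at B3LYP-D3(BJ)/def2-SVP, on which the harmonic frequencies are computed at the same level; the conditions behind a free energy are an ideal gas at 1 atm for each molecule, and 298.15 K; where two molecules become one, the free motion of two is traded for vibration in one, and the entropy so lost puts the reaction energy in free energy above the electronic one.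

In electronic energy, -18.0 kcal/mol is computed as the reaction energy of the hydrogen member, -11.7 kcal/mol as that of the acetamido member: the hydrogen member is lower in reaction energy by 6.3 kcal/mol.

Taken in free energy, the reaction energy is -1.0 kcal/mol in the hydrogen member's case and 5.4 kcal/mol in the acetamido member's; the difference comes to 6.4 kcal/mol, and the lower value belongs to the hydrogen member.

The difference, the acetamido member's reaction energy less the hydrogen member's, is itself a reaction energy: that of a formal exchange, the acetamido member's reaction run forwards and the hydrogen member's run backwards.

The shifts from electronic energy to free energy are +17.0 kcal/mol (the hydrogen member) and +17.1 kcal/mol (the acetamido member); the difference was +6.3 kcal/mol and becomes +6.4 kcal/mol: a change of 0.1 kcal/mol.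

From 277 reactions of this class 319 pairs were formed and counted: 0.6 kcal/mol is the median size of a difference's change, 18.9 kcal/mol that of a reaction energy's shift; in eight pairs out of ten the change is 1.1 kcal/mol or less; for the 233 pairs that can be ranked in electronic energy, the ranking in free energy is the same in 213, reversed in none and too close to call in 20; the pairs counted for the class include this pair.

Looking ahead to the next pair of this class, the difference in electronic energy serves as the estimate in free energy, to within 1.1 kcal/mol eight times out of ten; the lower member stays the lower in 213 of 233 pairs that can be ranked; single reaction energies are shifted at least twice as much, 18.9 kcal/mol against 0.6 kcal/mol in the median; the accuracy of the harmonic treatment is not what these counts test.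

Carried over unchanged, this pair's difference would be off by 0.1 kcal/mol, within the 1.1 kcal/mol allowed; the ranking is the same both times: the hydrogen member lies lower in electronic energy and in free energy.

How often such an estimate holds was counted on some computed cases of the class; for further cases it may hold less often.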